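Two reactions stand side by side: `C1CC1[NH2+:4][BH3-:1].CC(C)(F)[CH:8]=[O:5]>>C1CC1[NH:4][BH2:1].CC(C)(F)[CH2:8][OH:5]` is the cyclopropyl member and `CCC[NH2+:4][BH3-:1].CC(C)(F)[CH:8]=[O:5]>>CCC[NH:4][BH2:1].CC(C)(F)[CH2:8][OH:5]` is the propyl member. The pair shown is made of two reactions of a single class: from left to right as drawn, a transfer of two hydrogens from an amine borane to a carbonyl group each time.

The single change between the two structures is one group: a cyclopropyl group in the cyclopropyl member, a propyl group in the propyl member. The cyclopropyl group is a closed ring of three carbon atoms, attached through one ring carbon; the propyl group is an open chain of three carbon atoms, attached through its end carbon. The left-hand side of each reaction holds two molecules. One is the amine borane, in which N4 carries H4 and a positive formal charge and is bonded to B1, which carries H1 and a negative formal charge. The other is the aldehyde, whose carbonyl carbon C8 is joined to a carbon bearing fluorine and two methyl groups. The right-hand side holds a neutral aminoborane and an alcohol. It has two new bonds, H4-O5 and H1-C8; H4-N4 and B1-H1 are gone, and C8-O5 drops to a single bond. On both sides the varied group sits directly on N4, an atom whose bonds change, and B1 is the next atom along from N4; C8 and O5 lie in the other molecule.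

One definition serves both members: right-hand side less left-hand side, taken between the separate, relaxed molecules of the two sides; two reaction energies within 1.0 kcal/mol of each other are too close to call; otherwise the more negative one is named as the lower; neither the kind of energy nor the medium changes: each number is an electronic reaction energy in the gas phase; structures are not part of the comparison: reactants and products are those optimised at B3LYP-D3(BJ)/def2-SVP for both levels. The reaction energies at B3LYP/def2-SVP are -26.5 kcal/mol (the cyclopropyl member) and -25.0 kcal/mol (the propyl member): the cyclopropyl member is lower in reaction energy by 1.5 kcal/mol. At B3LYP-D3(BJ)/def2-SVP, -25.7 kcal/mol is computed as the reaction energy of the cyclopropyl member, -25.1 kcal/mol as that of the propyl member; neither is named as the lower, since 0.6 kcal/mol is too close to call. The difference, the propyl member's reaction energy less the cyclopropyl member's, is itself a reaction energy: that of a formal exchange, the propyl member's reaction run forwards and the cyclopropyl member's run backwards. Between B3LYP/def2-SVP and B3LYP-D3(BJ)/def2-SVP the shifts in reaction energy are +0.8 kcal/mol for the cyclopropyl member, -0.1 kcal/mol for the propyl member: the difference goes from +1.5 kcal/mol to +0.6 kcal/mol, a change of 0.9 kcal/mol. For 271 pairs from 249 reactions of the class, a pair's difference changes by a median of 0.3 kcal/mol, against 0.5 kcal/mol for a reaction energy alone, both as sizes; in eight pairs out of ten the change is 0.6 kcal/mol or less; of 202 pairs with a lower member at B3LYP/def2-SVP, that member is still the lower at B3LYP-D3(BJ)/def2-SVP in 187, the other one in none, and the call is too close in 15; that count includes this pair. For a pair of the class that was not counted, take the difference at B3LYP-D3(BJ)/def2-SVP to be its value at B3LYP/def2-SVP: within 0.6 kcal/mol of that value eight times out of ten; of the 202 ranked pairs the ranking survives in 187; one reaction energy alone shifts by 0.5 kcal/mol in the median, more than the 0.3 kcal/mol of a difference but short of double; whether either level is right in itself, these counts do not say. This pair: a change of 0.9 kcal/mol in the difference, outside the 0.6 kcal/mol that covers eight pairs in ten; the ranking that can be given at B3LYP/def2-SVP, with the cyclopropyl member lower, is too close to call at B3LYP-D3(BJ)/def2-SVP.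

How often such an estimate holds was counted on some computed cases of the class; for further cases it may hold less often.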